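The ring of atoms in which the bonds change lies in this reaction: `CS/[C:9](=[CH:5]/C)[O:7][B:4](C)C.C[CH:6]=[O:2]>>CS[C:9]([C@@H:5](C)[C@H:6](C)[O:2][B:4](C)C)=[O:7]`.

As drawn, from left to right, this step is an aldol addition of a boron enolate to an aldehyde over a ring of six in which boron passes from the enolate's oxygen to the aldehyde's.

Which atoms make up that ring? There are six: C5, C6, O2, B4, O7 and C9, taken in that order, with C9 joined back to C5.

What stands on the left? Two molecules. One is the boron enolate of a methyl thioester: C9 is double-bonded to C5 and carries O7 and a methylthio group, C5 carries a methyl group, and B4 carries two methyl groups. The carbon-carbon double bond of this enolate is drawn with a defined geometry. The other molecule is acetaldehyde, with C6 double-bonded to O2 and a methyl group on C6.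

What stands on the right? One molecule, a methyl thioester in which C9 is the carbonyl carbon and the boron sits on O2.

Which bonds are new, and which are gone? Two bonds form: C5-C6, which links the two molecules, and B4-O2. One bond breaks: O7-B4. C9-O7 rises to a double bond, while C5-C9 and O2-C6 each drop to a single bond.

What does the drawing give the new chain? C5 and C6 are stereocentres, each drawn with a defined configuration.

Throughout this class two molecules become one; energies, geometries and harmonic frequencies alike come from B3LYP-D3(BJ)/def2-SVP, gas phase; for both reaction energies the reactant side's energy is taken off the product side's: a difference between the separate, relaxed molecules of the two sides; 298.15 K, every species an ideal gas at 1 atm; the entropy term means minus the temperature times the entropy of the product side less that of the reactant side, so lost entropy shows as a plus.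

The electronic reaction energy of this step, -39.4 kcal/mol, becomes -22.0 kcal/mol in free energy: the correction amounts to +17.4 kcal/mol.

+13.8 kcal/mol is the entropy term by itself: two freely moving molecules have become one, which trades translation and rotation for vibration; the remaining +3.6 kcal/mol of the correction comes from zero-point energy and thermal enthalpy.

Over 30,148 computed steps of every class in which two molecules become one (up to 28 non-hydrogen atoms), +18.1 kcal/mol is the median correction, and from +16.0 kcal/mol to +19.8 kcal/mol lie four in five; so the rule by the count of molecules reads, for a step of no known class: its electronic reaction energy plus 18.1 kcal/mol, with 2.1 kcal/mol as the margin. The margin is too narrow for some kinds of joining, though, whose correction is only about 15 kcal/mol.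

The 70 steps counted for this class have their median correction at +16.3 kcal/mol, and four in five of the corrections lie between +15.0 kcal/mol and +16.9 kcal/mol; the step told here stands over that range.

The class's own rule puts the reaction energy in free energy of a further step of the class at its electronic reaction energy plus 16.3 kcal/mol, margin 1.3 kcal/mol, and at least four in five of the counted corrections lie that near the median; neither margin says how accurate a reaction energy is at this level: each measures the spread of the correction.

Worked on this step, the rule by the count of molecules gives -21.3 kcal/mol; the calculation has -22.0 kcal/mol; the two lie 0.7 kcal/mol apart, inside the count's margin of 2.1 kcal/mol.

The class's rule on this step: -39.4 kcal/mol plus 16.3 kcal/mol gives -23.1 kcal/mol, which lies 1.1 kcal/mol from the computed -22.0 kcal/mol, inside the class's margin of 1.3 kcal/mol; of the two the rule by the count of molecules lands nearer; since the class's margin is the longer side of the class's range, a step beyond the end nearer the median can still lie inside that margin.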